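`C/[C:2]([CH:8]=[CH2:9])=[CH:3]/[CH:11]=[CH:4]\[CH3:5]>>C[C:2](=[CH:8]/[CH3:9])/[CH:3]=[CH:11]\[CH:4]=[CH2:5]`

`Oc1ccc(/[C:2]([CH:8]=[CH2:9])=[CH:3]/[CH:11]=[CH:4]\[CH3:5])cc1>>Oc1ccc([C:2](=[CH:8]/[CH3:9])/[CH:3]=[CH:11]\[CH:4]=[CH2:5])cc1`

The two reactions drawn here belong to one class: read from left to right, each is a [1,7]-sigmatropic hydrogen shift.

Both reactions take place on one chain of seven carbon atoms: C9, C8, C2, C3, C11, C4 and C5, in that sequence. Each reactant is an open-chain triene with double bonds at C8-C9, C3-C2 and C4-C11, and with a methyl end at C5 that holds the migrating hydrogen H5. In the methyl member and the 4-hydroxyphenyl member alike, the H5-C5 bond breaks and the H5-C9 bond forms, which carries H5 from one end of the chain to the other. Along the chain, C8-C9, C3-C2 and C4-C11 each drop to a single bond, while C5-C4, C11-C3 and C2-C8 each rise to a double bond. The one group that differs stands on C2: a methyl group in the methyl member, and in the 4-hydroxyphenyl member a benzene ring joined to C2 through the ring carbon opposite its hydroxyl group. C2 is an inner atom of the chain, two bonds from C9 and four from C5, and it is an atom of both C3-C2 and C2-C8. Each product is again an open-chain triene, now with a methylene end at C5 and a methyl end at C9, and with the group on C2.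

Gaps of 1.0 kcal/mol or less are left uncalled; the energies in both media rest on the geometries optimised in the gas phase; the kind of energy and the level stay the same throughout: electronic energy, at B3LYP-D3(BJ)/def2-SVP; a barrier means, for both members, the height above the reactant at its lowest located minimum. In the gas phase the calculation gives 24.3 kcal/mol for the methyl member and 21.8 kcal/mol for the 4-hydroxyphenyl member; the 4-hydroxyphenyl member's is the lower by 2.5 kcal/mol. In a conductor-like polarizable continuum model of toluene the barrier is 24.7 kcal/mol for the methyl member and 22.0 kcal/mol for the 4-hydroxyphenyl member; the gap is 2.7 kcal/mol, and the lower barrier is the 4-hydroxyphenyl member's. The methyl member's barrier moves by +0.4 kcal/mol from the gas phase to the conductor-like model of toluene, the 4-hydroxyphenyl member's by +0.2 kcal/mol; taken as the 4-hydroxyphenyl member's barrier less the methyl member's, the gap is -2.5 kcal/mol in the gas phase and -2.7 kcal/mol in the conductor-like model of toluene, a move of 0.2 kcal/mol. Among 164 counted pairs that 66 reactions of the class form, by size, the median move is 0.3 kcal/mol for a barrier and 0.1 kcal/mol for a gap, and eight gaps of ten move by 0.3 kcal/mol or less; 102 of the pairs have a gap that is called in the gas phase: in the conductor-like model of toluene the order is kept in 98 of these, turned round in none and too close to call in 4; this pair is one of those counted. With a further pair of the class in view, what the gap is in the gas phase serves as the estimate in the conductor-like model of toluene, and 0.3 kcal/mol is what eight of ten keep within; a barrier by itself moves by 0.3 kcal/mol in the median, at least twice as far as a gap (0.1 kcal/mol); what is counted is how the change of medium carries through a pair, not the error of the continuum model. Here the gap moves by 0.2 kcal/mol and so lies within the 0.3 kcal/mol that eight of ten keep; the order of the two holds, with the 4-hydroxyphenyl member the lower in the gas phase as in the conductor-like model of toluene.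

How often such an estimate holds was counted on some computed cases of the class; for further cases it may hold less often.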